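`C[C@H:2]1[CH:7]=[C:6](C(=O)C(F)(F)F)[CH2:5][S:9]1(=O)=O>>C/[CH:2]=[CH:7]/[C:6](C(=O)C(F)(F)F)=[CH2:5].O=[S:9]=O`

`CC(=O)OC[C:6]1=[CH:7][C@H:2](C)[S:9](=O)(=O)[CH2:5]1>>CC(=O)OC[C:6](/[CH:7]=[CH:2]/C)=[CH2:5].O=[S:9]=O`

The two reactions shown share their class: either one, taken from left to right as drawn, is a cheletropic loss of sulfur dioxide from a 3-sulfolene to a diene.

Both the trifluoroacetyl member and the acetoxymethyl member start from one molecule: a five-membered ring of S9, C2, C7, C6 and C5, with a double bond between C7 and C6, a methyl group on C2 and two oxygens on S9. Both end in two molecules: sulfur dioxide, which holds S9, and an open-chain diene, which holds C2, C7, C6 and C5 in a row. On the right-hand side C2-S9 and C5-S9 are gone, and S9 is bonded to its two oxygens alone. C2-C7 rises to a double bond, C6-C5 rises to a double bond, and C7-C6 drops to a single bond. The one group that differs sits on C6. In the trifluoroacetyl member, C6 carries a carbonyl carbon bonded to a trifluoromethyl group. In the acetoxymethyl member, C6 carries a methylene group bonded to the oxygen of an acetate ester. Each group stands on C6 on both sides, directly on an atom whose bonds change. C6 itself holds no bond to S9; its neighbour C5 does on the left-hand side.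

Two reaction energies within 1.0 kcal/mol of each other are too close to call; otherwise the more negative one is named as the lower; only the medium changes; the reaction energies stay electronic and at B3LYP-D3(BJ)/def2-SVP; structures are not part of the comparison: reactants and products are the gas-phase ones in both media; for both members the reaction energy is taken between the separate, relaxed molecules of the two sides, right-hand side less left-hand side.

In the gas phase the trifluoroacetyl member shows a reaction energy of 10.5 kcal/mol, the acetoxymethyl member one of 8.8 kcal/mol; the two differ by 1.7 kcal/mol, with the acetoxymethyl member the lower.

Taken in a conductor-like polarizable continuum model of toluene, the reaction energy is 12.3 kcal/mol in the trifluoroacetyl member's case and 10.6 kcal/mol in the acetoxymethyl member's, so that the acetoxymethyl member lies 1.7 kcal/mol lower.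

The acetoxymethyl member's reaction energy less the trifluoroacetyl member's equals the energy of an exchange on paper, in which the acetoxymethyl member's reaction runs forwards and the trifluoroacetyl member's backwards.

As the medium changes, the trifluoroacetyl member's reaction energy shifts by +1.8 kcal/mol, the acetoxymethyl member's by +1.8 kcal/mol; the difference is -1.7 kcal/mol both times: unchanged to the tenth.

From 285 reactions of this class 365 pairs were formed and counted: 0.2 kcal/mol is the median size of a difference's change, 1.7 kcal/mol that of a reaction energy's shift; in eight pairs out of ten the change is 0.5 kcal/mol or less; for the 269 pairs that can be ranked in the gas phase, the ranking in the conductor-like model of toluene is the same in 262, reversed in none and too close to call in 7; that count includes this pair.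

Looking ahead to the next pair of this class, no correction is applied: the difference in the gas phase is taken over in the conductor-like model of toluene, and eight times out of ten that misses by 0.5 kcal/mol or less; the ranking is kept in 262 of 269 ranked pairs; one reaction energy alone shifts by 1.7 kcal/mol in the median, at least double the 0.2 kcal/mol of a difference; agreement between the two settings is counted; the accuracy of the continuum model is a separate matter.

The rule holds exactly here: the difference is the same to the tenth at both settings; the acetoxymethyl member stays the lower member, in the gas phase and in the conductor-like model of toluene.

How often such an estimate holds was counted on some computed cases of the class; for further cases it may hold less often.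

The gas-phase reaction energies are better taken from ωB97M-V/def2-TZVP, which on the same geometries gives +18.8 kcal/mol for the trifluoroacetyl member and +17.7 kcal/mol for the acetoxymethyl member.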